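`CS[C:7]([O:3][CH2:5][C:9](c1ccc([N+](=O)[O-])cc1)=[CH2:6])=[S:4]>>CS[C:7](=[O:3])[S:4][CH2:6][C:9](c1ccc([N+](=O)[O-])cc1)=[CH2:5]`

`COC[C:9](=[CH2:6])[CH2:5][O:3][C:7](SC)=[S:4]>>COC[C:9]([CH2:6][S:4][C:7](SC)=[O:3])=[CH2:5]`

The pair shown is made of two reactions of a single class: each time, from left to right as drawn, a [3,3] rearrangement of an O-allylic thiono compound to the S-allylic thiolo compound, drawn as one step.

The single change between the two structures is the group on C9: the 4-nitrophenyl member has a 4-nitrophenyl ring there, and the methoxymethyl member has a methoxymethyl group. On the left-hand side of each reaction stands the thiono compound. Its C7 bears a methylthio group, a double bond to S4 and a single bond to O3. O3 is bonded to the methylene carbon C5, C5 is bonded to C9, and C9 carries a double bond to the terminal methylene carbon C6. On the right-hand side stands the thiolo compound, in which S4 links C7 to C6 and C5 is the terminal methylene carbon. In both reactions S4-C6 forms and O3-C5 breaks. C7-O3 rises to a double bond, and S4-C7 drops to a single bond. C5-C9 rises to a double bond, and C9-C6 drops to a single bond. The varied group sits on C9 on both sides, and C9 is itself an atom whose bonds change: it is the middle carbon of the unit C5, C9, C6. In the 4-nitrophenyl member a ring carbon is attached to C9, and the nitro group stands further off, para to that carbon. In the methoxymethyl member a methylene carbon is attached to C9, and the ether oxygen and its methyl group stand further off.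

Lower means further towards the negative; at 1.0 kcal/mol or less apart, two reaction energies are too close to call; the structures of reactants and products were optimised once, at B3LYP-D3(BJ)/def2-SVP, and their harmonic frequencies come from that level too; either member's reaction energy is a difference between the reactant and the product, each at its lowest located minimum: right-hand side less left-hand side; the reaction energies compared come from the single level B3LYP-D3(BJ)/def2-SVP, for the gas phase; each free energy is that of ideal gases at 1 atm and 298.15 K.

For the reaction energy in electronic energy the calculation returns -13.8 kcal/mol for the 4-nitrophenyl member and -12.9 kcal/mol for the methoxymethyl member: too close to call, the difference being 0.9 kcal/mol.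

The reaction energies in free energy are -13.9 kcal/mol (the 4-nitrophenyl member) and -16.0 kcal/mol (the methoxymethyl member), so that the methoxymethyl member lies 2.1 kcal/mol lower.

Run the methoxymethyl member's reaction forwards and the 4-nitrophenyl member's backwards, on paper: the energy of that exchange is the methoxymethyl member's reaction energy less the 4-nitrophenyl member's.

The step from electronic energy to free energy changes the reaction energy of the 4-nitrophenyl member by -0.1 kcal/mol and that of the methoxymethyl member by -3.1 kcal/mol; that takes the difference from +0.9 kcal/mol to -2.1 kcal/mol: a change of 3.0 kcal/mol.

The count for this class covers 143 pairs built from 121 reactions: signs aside, the median is 0.8 kcal/mol for a reaction energy's shift and 0.5 kcal/mol for a difference's change, and 1.2 kcal/mol bounds the change in eight pairs out of ten; of 64 pairs with a lower member in electronic energy, that member is still the lower in free energy in 47, the other one in 1, and the call is too close in 16; the pairs counted for the class include this pair.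

Looking ahead to the next pair of this class, estimate the difference in free energy by the one in electronic energy; eight times out of ten the two lie within 1.2 kcal/mol; the lower member stays the lower in 47 of 64 pairs that can be ranked; one reaction energy alone shifts by 0.8 kcal/mol in the median, more than the 0.5 kcal/mol of a difference but short of double; the counts compare one setting with the other and give no verdict on the harmonic treatment.

This pair's own difference changes by 3.0 kcal/mol between the two settings, outside the rule's 1.2 kcal/mol; no ranking can be given in electronic energy; in free energy the methoxymethyl member is the lower.

How often such an estimate holds was counted on some computed cases of the class; for further cases it may hold less often.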